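`CC(=O)O[CH2:7][CH2:6][O:9][CH:2]=[O:4]`

The ring to track holds six reacting atoms at the saddle point, H7, O4, C2, O9, C6 and C7, in this step: `CC(=O)O[CH2:7][CH2:6][O:9][CH:2]=[O:4]>>CC(=O)O[CH:7]=[CH2:6].[O:9]=[CH:2][OH:4]`. The step drawn here, read from left to right, is an ester pyrolysis (syn elimination of an acid from a carboxylic or carbonic ester).

The reactant `CC(=O)O[CH2:7][CH2:6][O:9][CH:2]=[O:4]` is a two-carbon chain, C7 and C6, with an ester oxygen on each carbon. C7 carries the acetate group through an oxygen that has no label of its own, and it bears two hydrogens, one of them H7. The carbonyl carbon, the carbonyl oxygen and the methyl group of that acetate are unlabelled too, and no bond among them changes. C6 bears two hydrogens and O9. O9 is the oxygen that ties the formate group to the chain. In that formate group C2 holds one hydrogen, a single bond to O9 and a double bond to O4. The carbonyl oxygen O4 is therefore the atom that takes up H7, and H7 stands on the carbon next to the one that bears O9.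

Now the bonds, as drawn. H7-C7 breaks. C6-O9 breaks. H7-O4 forms. C7-C6 rises to a double bond. O9-C2 rises to a double bond. C2-O4 drops to a single bond.

The chain is now vinyl acetate `[CH2:6]=[CH:7]OC(C)=O`: its new double bond has the acetate oxygen and one hydrogen on C7, and C6 is a methylene end. The formate group is now formic acid `[O:9]=[CH:2][OH:4]`, with O9 as its carbonyl oxygen and the former H7 on O4.

B3LYP-D3(BJ)/def2-SVP, gas phase, for energies, geometries and harmonic frequencies alike; in this class one molecule passes through the saddle point, and both barriers count from the reactant at its lowest located minimum. The energy that vibrations keep at absolute zero, the zero-point energy, differs between starting point and saddle point: that difference is added. A correction of -5.3 kcal/mol leads from 52.8 kcal/mol in electronic energy to 47.5 kcal/mol with zero-point energy. Four in five of 208 counted reactions of the class show a correction from -5.1 kcal/mol to -4.2 kcal/mol, median -4.7 kcal/mol. A margin of 0.5 kcal/mol around the electronic barrier less 4.7 kcal/mol took in at least four in five of these reactions: keep it for a further reaction. What the median correction gives here, 48.1 kcal/mol, misses the computed 47.5 kcal/mol by 0.6 kcal/mol: outside the margin.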